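`N#C[CH2:8][O+:2]=[C-:4]N`

Three atoms make up the ring in which everything changes: O2, C4 and C8. In the reactant `N#C[CH2:8][O+:2]=[C-:4]N` the methylene carbon C8 hangs on O2, and O2 is drawn with a double bond to C4, with a formal plus on the oxygen and a formal minus on the carbon. C4 also bears the amino group, and C8 bears the cyano group. In the product `N#C[CH2:8][C:4](N)=[O:2]` the same methylene carbon is bonded to C4, and O2 is a plain carbonyl oxygen with no formal charge.

Read off the drawings, the bookkeeping is brief. O2-C8 breaks. C4-C8 forms. The cyanomethyl group changes its partner from the oxygen to the neighbouring carbon, and the two atoms it swaps between are bonded to each other in both pictures, so the reacting atoms close a triangle at the saddle point.

What does that triangle look like? How stretched is the old bond, how close is the new contact, and what happens to the link between C4 and O2 that forms the third side? For reference, the calculation gives O2-C8 at 1.43 Å in the reactant as the data set optimised it and C4-C8 at 1.56 Å in the product as the data set optimised it. At the saddle point it finds O2-C8 at 1.81 Å and C4-C8 at 1.92 Å at the transition state.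

Lengths of unlike bonds are awkward to set against each other, and bond orders are the handier measure; charges are IAO charges and bond orders are Wiberg bond orders in the IAO basis, at B3LYP-D3(BJ)/def2-SVP on the data set's geometries. The calculation gives an O2-C8 bond order of 0.46 at the transition state and a C4-C8 bond order of 0.44. On how far each has changed: O2-C8 stands at 56% of its change in bond order, and C4-C8 stands at 48% of its change in bond order. The third side of the ring shows a C4-O2 bond order of 1.41. Does the saddle point look like the reactant or like the product? By the calculation, on average the two forming and breaking bonds stand at 52% of their change in bond order at the transition state, and this is a central transition state.

Where does the charge sit while the methylene carbon is held between two atoms? For the oxygen the calculation gives O2 with a charge of -0.31 e in the reactant as the data set optimised it and O2 with a charge of -0.42 e at the transition state. For the carbon that receives the group it gives C4 with a charge of -0.03 e in the reactant as the data set optimised it and C4 with a charge of 0.13 e at the transition state. The migrating carbon is found as C8 with a charge of -0.11 e.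

Now the energies, and a word on how they are counted: what follows is electronic energy at B97-D3/def2-mSVP in the gas phase wherever nothing else is named, with each barrier counted from the reactant as the data set optimised it. The saddle point and the energies at B97-D3/def2-mSVP come from the data set of Grambow, Pattanaik and Green, which checked that the motion of the imaginary mode fits the bonds that change and reports no path followed down from the saddle point; ours, on the data set's geometries, are the bond orders, the charges and any energy named at B3LYP-D3(BJ)/def2-SVP. The data set lists this step in the opposite direction: the side told here as the reactant is the one that it lists as the product, and the barrier told here is counted from the data set's own energies of the saddle point and of that side.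

How high is the climb to the triangle? The calculation gives a 45.1 kcal/mol barrier in electronic energy at B97-D3/def2-mSVP in the gas phase (above the reactant as the data set optimised it). How do the two sides compare? It gives a reaction energy in electronic energy at B97-D3/def2-mSVP in the gas phase (between the two sides as the data set optimised them) that comes to -57.5 kcal/mol. And the way back, from the amide to the triangle? There the calculation gives a reverse barrier in electronic energy at B97-D3/def2-mSVP in the gas phase (above the product as the data set optimised it) that comes to 102.7 kcal/mol.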